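`Cl[C:2]#[N+:7][O-:4].CC(=O)C1=CC(=O)[CH:1]=[CH:9]C1=O`

How high are the barriers on the rival paths by which `[O-:4][N+:7]#[C:2]Cl` adds to `CC(=O)C1=CC(=O)C=CC1=O`, and in what do their transition states differ?

The bonds change in a ring of five atoms: C2, N7 and O4 of `Cl[C:2]#[N+:7][O-:4]`, with the chlorine on C2, and two neighbouring ring carbons of `CC(=O)[C:3]1=[CH:6]C(=O)C=CC1=O`. The carbon end C2 and the oxygen end O4 each take one of these two carbons, and two new bonds close the ring. The six-membered ring of the other molecule offers two carbon-carbon double bonds. One of them, C3-C6, has the acetyl group on C3 and a hydrogen on C6. The other, labelled C1-C9 in `CC(=O)C1=CC(=O)[CH:1]=[CH:9]C1=O`, has a hydrogen on each carbon. Each double bond can take the three-atom chain in two orientations, and this gives four paths.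

On C3-C6, path 2 forms C2-C6 and O4-C3, as in `Cl[C:2]#[N+:7][O-:4].CC(=O)[C:3]1=[CH:6]C(=O)C=CC1=O>>CC(=O)[C@@:3]12C(=O)C=CC(=O)[C@@H:6]1[C:2](Cl)=[N:7][O:4]2`. Path 1, on the same double bond, forms C2-C3 and O4-C6 and gives `CC(=O)[C@@:3]12C(=O)C=CC(=O)[C@@H:6]1[O:4][N:7]=[C:2]2Cl`. On C1-C9, path 3 forms C2-C1 and O4-C9 and gives `CC(=O)C1=CC(=O)[C@H:1]2[C:2](Cl)=[N:7][O:4][C@H:9]2C1=O`, while path 4 forms C2-C9 and O4-C1 and gives `CC(=O)C1=CC(=O)[C@@H]2ON=C(Cl)[C@@H]2C1=O`. On each path the ring double bond that reacts drops to a single bond, and the C2-N7 triple bond drops to a double bond. Path 2 and path 1 each have a transition state in which a carbonyl group conjugated with the reacting double bond is s-cis to that bond.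

For the progress of the bonds, the bond orders are of Wiberg's kind, in the IAO basis, at B3LYP-D3(BJ)/def2-SVP. How far have the new bonds come at each transition state, and how evenly? Which double bond, in which orientation, has the smallest barrier?

The optimised structure on path 2 has C2-C6 at 2.20 Å and O4-C3 at 2.40 Å at the transition state of path 2, and the two forming bonds have made 22% of their change in bond order on average. Path 3 comes with C2-C1 at 2.23 Å and O4-C9 at 2.35 Å at the transition state of path 3, and the two forming bonds have made 24% of their change in bond order on average. Path 4 shows C2-C9 at 2.24 Å and O4-C1 at 2.34 Å at the transition state of path 4, and the two forming bonds have made 24% of their change in bond order on average. Path 1 has C2-C3 at 2.28 Å and O4-C6 at 2.21 Å at the transition state of path 1, and the two forming bonds have made 25% of their change in bond order on average.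

Now the heights of these saddle points. For them, energies are given in electronic energy at ωB97M-V/def2-TZVP//B3LYP-D3(BJ)/def2-SVP in the gas phase, unless something else is named, and a barrier is counted from the separated molecules. With C2 on C6, the calculation gives a barrier of 2.2 kcal/mol in electronic energy above the separated molecules at ωB97M-V/def2-TZVP//B3LYP-D3(BJ)/def2-SVP in the gas phase on path 2. C2 on C1 comes with a barrier of 5.1 kcal/mol in electronic energy above the separated molecules at ωB97M-V/def2-TZVP//B3LYP-D3(BJ)/def2-SVP in the gas phase on path 3. C2 on C9 comes to a barrier of 5.7 kcal/mol in electronic energy above the separated molecules at ωB97M-V/def2-TZVP//B3LYP-D3(BJ)/def2-SVP in the gas phase on path 4. C2 on C3 shows a barrier of 4.6 kcal/mol in electronic energy above the separated molecules at ωB97M-V/def2-TZVP//B3LYP-D3(BJ)/def2-SVP in the gas phase on path 1.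

As to the two orientations on C3-C6, path 2 is favoured over path 1, of the paths computed. From path 2 to path 1 the barrier in electronic energy above the separated molecules at ωB97M-V/def2-TZVP//B3LYP-D3(BJ)/def2-SVP in the gas phase goes up by 2.4 kcal/mol, from 2.2 kcal/mol to 4.6 kcal/mol. The lowest barrier in electronic energy above the separated molecules at ωB97M-V/def2-TZVP//B3LYP-D3(BJ)/def2-SVP in the gas phase in the series is 2.2 kcal/mol, on path 2. The series as a whole has a range of 3.5 kcal/mol between the lowest and the highest value of the barrier in electronic energy above the separated molecules at ωB97M-V/def2-TZVP//B3LYP-D3(BJ)/def2-SVP in the gas phase in the series.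

And the reaction energies? Path 2 comes with a reaction energy of -53.7 kcal/mol in electronic energy between the separate, relaxed molecules of the two sides at ωB97M-V/def2-TZVP//B3LYP-D3(BJ)/def2-SVP in the gas phase on path 2, path 3 with a reaction energy of -51.4 kcal/mol in electronic energy between the separate, relaxed molecules of the two sides at ωB97M-V/def2-TZVP//B3LYP-D3(BJ)/def2-SVP in the gas phase on path 3. Path 4 comes with a reaction energy of -51.1 kcal/mol in electronic energy between the separate, relaxed molecules of the two sides at ωB97M-V/def2-TZVP//B3LYP-D3(BJ)/def2-SVP in the gas phase on path 4, path 1 with a reaction energy of -50.3 kcal/mol in electronic energy between the separate, relaxed molecules of the two sides at ωB97M-V/def2-TZVP//B3LYP-D3(BJ)/def2-SVP in the gas phase on path 1.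

Where along the paths do the saddle points stand? The transition state is early in all four paths. How evenly do the two new bonds form? In rising order of the synchronicity at the transition state: path 2, 0.75; path 3, 0.88, and path 4, 0.89, about the same; path 1, 0.96. Which of the two new bonds has come further on path 1? At the transition state of path 1, O4-C6 and C2-C3 are about equally far along.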